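Question: what numbers may be quoted as the barrier when `Br[c:1]1[cH:8][cH:2][cH:7]o1` adds to `[CH2:3]=[CH:5]/C(N)=[O+]/[B-](F)(F)F` to give `N/C(=[O+]\[B-](F)(F)F)[C@@H]1C[C@H]2C=C[C@]1(Br)O2`, and how do they differ?

Read the drawn structures. C1 of the five-membered ring carries the bromine and is joined to the ring oxygen; C7 sits on the other side of that oxygen and bears a hydrogen. In the second molecule C5 carries the amide carbon, whose oxygen is bound to the trifluoroborate group, and C3 is a methylene end. C1-C5 forms and C7-C3 forms. C8-C2 rises to a double bond, while C1-C8 drops to a single bond, C2-C7 drops to a single bond and C5-C3 drops to a single bond. The reacting atoms make a ring of six atoms at the transition state, which is exo, boron anti, with the amide carbonyl s-cis to the reacting C5-C3 double bond.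

The forecaster reasoned that the boron group draws charge out of the amide carbonyl and that this should pull the barrier down. It reasoned that the bromine on C1 would slow bond formation there only slightly. For the reaction energy, the forecaster argued that giving up the cyclic conjugation of the ring would offset part of the gain from the two new single bonds, and that the product would also give up the conjugation between alkene and amide.

A convention is needed now: energies are given in electronic energy at ωB97M-V/def2-TZVP//B3LYP-D3(BJ)/def2-SVP in the gas phase, unless something else is named, and a barrier is counted from the separated molecules. The saddle point then stands at a 15.1 kcal/mol barrier in electronic energy above the separated molecules at ωB97M-V/def2-TZVP//B3LYP-D3(BJ)/def2-SVP in the gas phase. On the height of the climb, the blind forecast of 13.0 kcal/mol for the barrier in electronic energy above the separated molecules at ωB97M-V/def2-TZVP//B3LYP-D3(BJ)/def2-SVP in the gas phase lies 2.1 kcal/mol under the calculated value. The blind forecast of -14.0 kcal/mol for the reaction energy in electronic energy between the separate, relaxed molecules of the two sides at ωB97M-V/def2-TZVP//B3LYP-D3(BJ)/def2-SVP in the gas phase lies 4.9 kcal/mol over the calculated value.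

Now the kind of energy. Zero-point energy is the vibrational energy that a molecule keeps even in its lowest vibrational state. With it included, the calculation gives a 16.3 kcal/mol barrier in electronic energy with zero-point energy above the separated molecules at ωB97M-V/def2-TZVP//B3LYP-D3(BJ)/def2-SVP in the gas phase. The enthalpy version is a 15.7 kcal/mol barrier in enthalpy above the separated molecules at ωB97M-V/def2-TZVP//B3LYP-D3(BJ)/def2-SVP in the gas phase. The next kind brings a 30.2 kcal/mol barrier in free energy (harmonic, 1 atm) above the separated molecules at ωB97M-V/def2-TZVP//B3LYP-D3(BJ)/def2-SVP in the gas phase. Treating the low modes differently yields a 30.9 kcal/mol barrier in free energy (low modes after Grimme, 1 atm) above the separated molecules at ωB97M-V/def2-TZVP//B3LYP-D3(BJ)/def2-SVP in the gas phase. Changing the standard state leaves a 28.3 kcal/mol barrier in free energy (harmonic, 1 M) above the separated molecules at ωB97M-V/def2-TZVP//B3LYP-D3(BJ)/def2-SVP in the gas phase.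

Next the level of theory: on the geometries optimised at B3LYP-D3(BJ)/def2-SVP, the saddle point's and those of the minima on both sides, the barrier in electronic energy above the separated molecules in the gas phase comes to 9.9 kcal/mol at B3LYP-D3(BJ)/def2-SVP, 12.3 kcal/mol at M06-2X/6-31G(d), 15.1 kcal/mol at M06-2X/def2-TZVP, 7.0 kcal/mol at PBE0-D3(BJ)/def2-SVP and 15.1 kcal/mol at ωB97M-V/def2-TZVP. Last the medium: going from the gas phase to the SMD (solvation model based on density) continuum model of toluene at B3LYP-D3(BJ)/def2-SVP, in electronic energy, moves the barrier, counted from the separated molecules, by 0.5 kcal/mol, which counts as about the same, and going from the gas phase to the SMD (solvation model based on density) continuum model of acetonitrile at B3LYP-D3(BJ)/def2-SVP, in electronic energy, lowers the barrier, counted from the separated molecules, by 1.8 kcal/mol.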